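What do the drawings settle before any energy is asked for? One molecule is `CC[C:8]#[N+:7][S-:4]`: an ethyl group stands on C8, C8 is triply bonded to the positively charged N7, and N7 carries S4, which holds the negative charge and bears no group at all. The other is `CC(C)(C)[C:1]#[CH:3]`: a tert-butyl group stands on C1, and C3 at the far end of the triple bond bears one hydrogen. C8 and S4 are the two ends that must bond to the alkyne, so the alkyne can be turned two ways.

Which bonds differ between the two? On the substituted carbon at carbon path, C8-C1 and S4-C3 form, and the product is `CC[c:8]1[n:7][s:4][cH:3][c:1]1C(C)(C)C`. On the substituted carbon at sulfur path, C8-C3 and S4-C1 form, and the product is `CCc1cc(C(C)(C)C)sn1`. Each product is a five-membered ring. In the one ring the tert-butyl group and the ethyl group stand on neighbouring carbons; in the other the tert-butyl group stands next to sulfur.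

What could be foreseen from this alone? The forecaster reasoned that on the substituted carbon at carbon path the tert-butyl group on C1 would approach C8 with its ethyl group. It expected the tert-butyl group on the other path to face the bare S4. The forecaster argued that C3 would carry the larger orbital lobe and that C8 would be the orbital-rich end of its molecule, so the pairing of C8 with C3 should be favourable. The forecaster expected that the substituted carbon at sulfur path would have the lower barrier. It also guessed a definite size for the gap between the two.

Now energies are needed, and unless something else is named, an energy here is an electronic energy at ωB97M-V/def2-TZVP on geometries from B3LYP-D3(BJ)/def2-SVP in the gas phase, and a barrier is counted from the separated molecules. On the order of the two paths, the blind forecast that the substituted carbon at sulfur path would have the lower barrier holds: the barrier in electronic energy above the separated molecules at ωB97M-V/def2-TZVP//B3LYP-D3(BJ)/def2-SVP in the gas phase on the substituted carbon at sulfur path, 11.1 kcal/mol, is lower than that on the substituted carbon at carbon path, 16.1 kcal/mol. As for the size of the gap, the blind forecast of 2.5 kcal/mol for the gap by which the substituted carbon at sulfur path would lie below the other, both barriers taken in electronic energy above the separated molecules at ωB97M-V/def2-TZVP//B3LYP-D3(BJ)/def2-SVP in the gas phase, came out 2.5 kcal/mol too small.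

How far apart do the two barriers stand? In the computed energies, the barrier in electronic energy above the separated molecules at ωB97M-V/def2-TZVP//B3LYP-D3(BJ)/def2-SVP in the gas phase of the substituted carbon at sulfur path lies 5.0 kcal/mol below that of the substituted carbon at carbon path, and the substituted carbon at sulfur path is favoured over the substituted carbon at carbon path, of the paths computed. What of the level used for the geometries? The barrier in electronic energy above the separated molecules at B3LYP-D3(BJ)/def2-SVP in the gas phase on the substituted carbon at carbon path, 11.5 kcal/mol, is higher than that on the substituted carbon at sulfur path, 5.6 kcal/mol. And the two products? The reaction energy in electronic energy between the separate, relaxed molecules of the two sides at ωB97M-V/def2-TZVP//B3LYP-D3(BJ)/def2-SVP in the gas phase on the substituted carbon at carbon path, -81.6 kcal/mol, is higher than that on the substituted carbon at sulfur path, -84.9 kcal/mol.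

Before asking what the two transition states look like, the terms need fixing: by bond order is meant the Wiberg bond order in the IAO basis, by charge the IAO charge, at B3LYP-D3(BJ)/def2-SVP. How far along the path do they stand? The transition state is early in both paths, and the mean share of their change in bond order that the two forming bonds have made at the transition state of the substituted carbon at carbon path, 20%, and that at the transition state of the substituted carbon at sulfur path, 18%, are about the same. Do the two new bonds keep pace with each other? S4-C3 and C8-C1 are about equally far along at the transition state of the substituted carbon at carbon path. Set side by side, the synchronicity at the transition state of the substituted carbon at carbon path, 0.94, is larger than that at the transition state of the substituted carbon at sulfur path, 0.85.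

Where does the charge sit? At the end that bears the ethyl group, the charge on C8 at the transition state of the substituted carbon at carbon path, 0.09 e, is more negative than that at the transition state of the substituted carbon at sulfur path, 0.13 e. At the other end of that molecule, the charge on S4 at the transition state of the substituted carbon at carbon path, 0.04 e, is more positive than that at the transition state of the substituted carbon at sulfur path, -0.05 e.

Does the charge on S4 go along with the barrier here?

In this pair the lower barrier in electronic energy above the separated molecules at ωB97M-V/def2-TZVP//B3LYP-D3(BJ)/def2-SVP in the gas phase goes with the more negative charge on S4 at the transition state.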